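How high is the barrier of this step, and which of its numbers should I quote?

Look at what sits on the reacting atoms in `C[N-:6][N+:8]#[C:4]c1ccc(F)cc1.C[C:5]#[C:3]C(F)(F)F>>C[n:6]1[n:8][c:4](-c2ccc(F)cc2)[c:5](C)[c:3]1C(F)(F)F`. N6 carries a methyl group and the formal negative charge. N8 carries the formal positive charge, and C4 carries the fluorophenyl ring. On the alkyne, C5 carries a methyl group and C3 carries the trifluoromethyl group. Two bonds form, C4-C5 and N6-C3. The product holds a five-membered ring.

As drawn, from left to right, this step is a 1,3-dipolar cycloaddition of a nitrile imine to an alkyne.

From these structures one would expect the trifluoromethyl group to polarize the alkyne and make it electron-poor. The forecaster reasoned that this group would bring the barrier down against an unactivated alkyne. The forecaster thought that the linear dipole would distort easily. The reaction energy should be negative because two pi bonds would give way to two sigma bonds. The forecaster expected the dipole to be consumed and an aromatic ring to form in exchange.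

Now for numbers, with one convention to begin: unless something else is named, an energy here is an electronic energy at ωB97M-V/def2-TZVP on geometries from B3LYP-D3(BJ)/def2-SVP in the gas phase and a barrier is counted from the separated molecules. The step has a 4.9 kcal/mol barrier at ωB97M-V/def2-TZVP//B3LYP-D3(BJ)/def2-SVP in the gas phase, in electronic energy, above the separated molecules. The blind forecast of 10.0 kcal/mol for the barrier in electronic energy above the separated molecules at ωB97M-V/def2-TZVP//B3LYP-D3(BJ)/def2-SVP in the gas phase came out 5.1 kcal/mol too high.

That is one number for one saddle point, so let us walk through the kinds of energy. Zero-point energy comes next: the barrier, counted from the separated molecules, moves by 1.0 kcal/mol when electronic energy with zero-point energy takes the place of electronic energy at B3LYP-D3(BJ)/def2-SVP in the gas phase: the two values count as about the same. Enthalpy is the following stop: the barrier, counted from the separated molecules, moves by 0.5 kcal/mol when enthalpy takes the place of electronic energy at B3LYP-D3(BJ)/def2-SVP in the gas phase: the two values count as about the same. Then comes a 19.3 kcal/mol barrier at ωB97M-V/def2-TZVP//B3LYP-D3(BJ)/def2-SVP in the gas phase, in free energy (harmonic, 1 atm), above the separated molecules. Changing the treatment of the low modes gives a 19.8 kcal/mol barrier at ωB97M-V/def2-TZVP//B3LYP-D3(BJ)/def2-SVP in the gas phase, in free energy (low modes after Grimme, 1 atm), above the separated molecules.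

One choice remains within the free energy. For dissolved molecules, the standard state of a free energy is the fixed reference concentration at which each species is counted. On that footing the step shows a 17.4 kcal/mol barrier at ωB97M-V/def2-TZVP//B3LYP-D3(BJ)/def2-SVP in the gas phase, in free energy (harmonic, 1 M), above the separated molecules. With the low modes treated as before, it shows a 17.9 kcal/mol barrier at ωB97M-V/def2-TZVP//B3LYP-D3(BJ)/def2-SVP in the gas phase, in free energy (low modes after Grimme, 1 M), above the separated molecules.

The second question is where the count starts. The two partners can also meet in a complex at the reactant end of the path. From that minimum the step has an 8.8 kcal/mol barrier at ωB97M-V/def2-TZVP//B3LYP-D3(BJ)/def2-SVP in the gas phase, in electronic energy, above the complex of the two partners.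

Now to where the step leads. The geometry level has a reaction energy of -105.7 kcal/mol at B3LYP-D3(BJ)/def2-SVP in the gas phase, in electronic energy, between the minima at the two ends of the path. The path ends with a reaction energy of -109.4 kcal/mol at ωB97M-V/def2-TZVP//B3LYP-D3(BJ)/def2-SVP in the gas phase, in electronic energy, between the minima at the two ends of the path. The two sides show a reaction energy of -113.3 kcal/mol at ωB97M-V/def2-TZVP//B3LYP-D3(BJ)/def2-SVP in the gas phase, in electronic energy, between the separate, relaxed molecules of the two sides. The blind forecast of -72.0 kcal/mol for the reaction energy in electronic energy between the separate, relaxed molecules of the two sides at ωB97M-V/def2-TZVP//B3LYP-D3(BJ)/def2-SVP in the gas phase came out 41.3 kcal/mol too high.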